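`CC(C)/[CH:3]=[S+:4]/[O-:7].CC(C)(C)[C:5]#[CH:6]>>CC(C)[C@H:3]1[S:4][O:7][CH:6]=[C:5]1C(C)(C)C`

`CC(C)/[CH:3]=[S+:4]/[O-:7].c1cc([C:5]#[CH:6])ccn1>>CC(C)[C@H:3]1[S:4][O:7][CH:6]=[C:5]1c1ccncc1`

Taken from left to right as drawn, the one reaction is a 1,3-dipolar cycloaddition of a sulfine (a thiocarbonyl oxide) to an alkyne and so is the other.

The tert-butyl member and the 4-pyridyl member differ in one group, the substituent on C5: a tert-butyl group in the tert-butyl member, bound through its quaternary carbon, and a 4-pyridyl group in the 4-pyridyl member, bound through the ring carbon para to the nitrogen. On the left-hand side of each reaction stand two separate molecules. One is the sulfine, common to both members, with an isopropyl group and a hydrogen on C3, a double bond C3-S4, a formal positive charge on S4 and a formal negative charge on O7. The other is a terminal alkyne, whose triple bond C5-C6 has the varied group on C5 and a hydrogen on C6. On the right-hand side of each stands one molecule, a ring of five atoms in the sequence C3, S4, O7, C6, C5, free of formal charges. Two bonds are new there, C3-C5 and O7-C6, and no bond between labelled atoms is gone. C3-S4 is a single bond on that side, and C5-C6 is a double bond. The varied group stands directly on C5, an atom whose bonds change, on both sides: at an end of the triple bond on the left, on a ring atom on the right.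

Lower means more negative or less positive, and a lower member is named only where the two differ by more than 1.0 kcal/mol; one definition serves both members: right-hand side less left-hand side, taken between the separate, relaxed molecules of the two sides; at neither level is a structure relaxed again: reactants and products stand as optimised at B3LYP-D3(BJ)/def2-SVP; neither the kind of energy nor the medium changes: each number is an electronic reaction energy in the gas phase.

At B3LYP/def2-SVP the tert-butyl member shows a reaction energy of -51.5 kcal/mol, the 4-pyridyl member one of -57.1 kcal/mol; the 4-pyridyl member's reaction energy is the lower of the two, by 5.6 kcal/mol.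

The tert-butyl member has a reaction energy of -62.8 kcal/mol at B3LYP-D3(BJ)/def2-SVP, the 4-pyridyl member one of -67.2 kcal/mol: a difference of 4.4 kcal/mol, and the 4-pyridyl member lies lower.

The difference, the 4-pyridyl member's reaction energy less the tert-butyl member's, is itself a reaction energy: that of a formal exchange, the 4-pyridyl member's reaction run forwards and the tert-butyl member's run backwards.

On going from B3LYP/def2-SVP to B3LYP-D3(BJ)/def2-SVP the reaction energy of the tert-butyl member shifts by -11.3 kcal/mol, the one of the 4-pyridyl member by -10.1 kcal/mol: the difference goes from -5.6 kcal/mol to -4.4 kcal/mol, a change of 1.2 kcal/mol.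

In this class, where 566 pairs of 461 reactions are counted, a reaction energy shifts by 8.4 kcal/mol in the median, a difference by 0.7 kcal/mol (sizes only); eight in ten differences change by 1.3 kcal/mol at most; a lower member can be named at B3LYP/def2-SVP in 429 pairs: at B3LYP-D3(BJ)/def2-SVP the same member is lower in 390, the other in 1, and the call is too close in 38; this pair was itself counted.

On a further pair from this class, the difference at B3LYP/def2-SVP is kept as the estimate at B3LYP-D3(BJ)/def2-SVP, with 1.3 kcal/mol either way covering eight cases out of ten; the ranking is kept in 390 of 429 ranked pairs; single reaction energies are shifted at least twice as much, 8.4 kcal/mol against 0.7 kcal/mol in the median; what is measured is the change of level, not the error of either level.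

The rule, applied to this pair, misses by 1.2 kcal/mol, within the 1.3 kcal/mol allowed; at B3LYP/def2-SVP as at B3LYP-D3(BJ)/def2-SVP, the lower reaction energy belongs to the 4-pyridyl member.

How often such an estimate holds was counted on some computed cases of the class; for further cases it may hold less often.

Oxidised sulfur needs a larger basis than def2-SVP. The reaction energies are better taken from ωB97M-V/def2-TZVP, which on the same geometries gives -49.6 kcal/mol for the tert-butyl member and -53.6 kcal/mol for the 4-pyridyl member.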